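Student: What actually happens along the path when `CC(C)/[CH:6]=[S+:4]/[O-:8].COC[C:5](C)=[CH2:9]>>COC[C@:5]1(C)[O:8][S:4][C@@H:6](C(C)C)[CH2:9]1` runs?

Tutor: Start with the bonds that have to be made. C6-C9 and O8-C5 are the two new bonds, and neither is drawn on the left of the arrow. Two bonds drawn double on the left change as well: C6-S4 drops to a single bond, and C9-C5 drops to a single bond. S4 and O8 stay joined to one another in the drawing.

Now read the partners one at a time. In `CC(C)/[CH:6]=[S+:4]/[O-:8]`, C6 carries the isopropyl group and a hydrogen and is double-bonded to S4, which bears the positive charge, while O8 bears the negative one. In `COC[C:5](C)=[CH2:9]`, C9 is the methylene end of the alkene, and C5 carries a methyl group and a methoxymethyl group. In the drawn product `COC[C@:5]1(C)[O:8][S:4][C@@H:6](C(C)C)[CH2:9]1` these atoms stand in a five-membered ring, running O8, S4, C6, C9, C5 and back to O8.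

As drawn, from left to right, this step is a 1,3-dipolar cycloaddition of a sulfine (a thiocarbonyl oxide) to an alkene.

The transition state on this path is endo, with the methyl group on C5 as the reference group.

Before we walk the path, let us fix the terms. What follows is electronic energy at B3LYP-D3(BJ)/def2-SVP in the gas phase wherever nothing else is named, with each barrier counted from the complex of the two partners. Bond orders are Wiberg bond orders in the IAO basis and charges are IAO charges. The path runs in one stage.

Now take the pairs of atoms that must join, C6 with C9 and O8 with C5. 25% into the stretch of the path in which the bonds change, the electronic energy at B3LYP-D3(BJ)/def2-SVP in the gas phase stands at 14.0 kcal/mol above the complex of the two partners; C6-C9 is 2.33 Å long (bond order 0.21), O8-C5 is 2.52 Å long (0.11).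

Where does the transition state lie on the way to the C6-C9 and O8-C5 bonds? The transition state comes at 41% of the stretch of the path in which the bonds change, and judged by how far the bond changes have come, the transition state is early.

How high is the transition state with C6, C9, O8 and C5 in its ring of five atoms? The calculation gives a 16.5 kcal/mol barrier in electronic energy above the complex of the two partners at B3LYP-D3(BJ)/def2-SVP in the gas phase. Beside that figure stands a 23.4 kcal/mol barrier in electronic energy above the complex of the two partners at ωB97M-V/def2-TZVP//B3LYP-D3(BJ)/def2-SVP in the gas phase.

Go on along the path and look again at C6-C9 and O8-C5. 97% into the stretch of the path in which the bonds change, the electronic energy at B3LYP-D3(BJ)/def2-SVP in the gas phase stands at 21.6 kcal/mol below the complex of the two partners; C6-C9 is 1.56 Å long (bond order 0.99), O8-C5 is 1.66 Å long (0.81). At 97% of that stretch the path is not yet at its end: the energy there lies 14.1 kcal/mol above the minimum at the product end of the path. For the whole step, the balance is a -35.7 kcal/mol reaction energy in electronic energy between the minima at the two ends of the path at B3LYP-D3(BJ)/def2-SVP in the gas phase. The def2-SVP basis is too small for the bonds of oxidised sulfur. On the same geometries the more reliable ωB97M-V/def2-TZVP gives this step a reaction energy of -31.5 kcal/mol.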